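The reaction as drawn is `O=C(C(F)(F)F)[C:1]#[N+:2][S-:6].N#CC[N:7]=[CH2:3]>>N#CC[N:7]1[S:6][N:2]=[C:1](C(=O)C(F)(F)F)[CH2:3]1`. A carbonyl group bearing a trifluoromethyl group sits directly on C1, the carbon of the carbon-nitrogen triple bond, while N2 and S6 bear no further group; N2 carries the formal positive charge and the terminal S6 the formal negative charge. In the other molecule, C3 is a methylene end with two hydrogens, and N7 carries a methylene group that bears a cyano group. Partner A is `O=C([C:1]#[N+:2][S-:6])C(F)(F)F`, which bears C1, N2 and S6, and partner B is `[CH2:3]=[N:7]CC#N`, which bears C3 and N7. As drawn, from left to right, this step is a 1,3-dipolar cycloaddition of a nitrile sulfide to an imine. This way round is computed here as a rival to the other one; whether partners of these two kinds take it in an experiment is not said here.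

Two bonds form: C1-C3 and S6-N7. The product is a five-membered ring with one sulfur atom, two nitrogen atoms and two carbon atoms. C3-N7 drops to a single bond. In the drawing, C1-N2 is triple on the left and double on the right. Several questions stay open at this stage. How long are the new bonds at the saddle point, and how far has each come? Does an intermediate lie on the path? Which partner gives up charge, what does it cost to bend each partner into shape, and how high is the barrier?

The optimised structure has lengths of 2.06 Å for C1-C3 and 2.72 Å for S6-N7 at the transition state. The product has C1-C3 measuring 1.53 Å at the product end of the path and S6-N7 measuring 1.76 Å. To compare progress, a measure of bonding is needed: by bond order is meant the Wiberg bond order in the IAO basis, by charge the IAO charge, at B3LYP-D3(BJ)/def2-SVP. The bond order of C1-C3 at the transition state, 0.37, is larger than that of S6-N7, 0.24. In terms of progress along each bond, C1-C3 stands at 37% of its change in bond order at the transition state, and S6-N7 stands at 26% of its change in bond order. On average the two forming bonds stand at 32% of their change in bond order, and this is an early transition state. The two drawn multiple bonds appear at the saddle point with a bond order of 2.00 for C1-N2 at the transition state and a bond order of 1.63 for C3-N7. As for the intermediate, the path runs in one stage.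

The direction of charge flow comes next. Partner A has given up 0.05 e of charge at the transition state, and partner B has taken up 0.05 e of charge at the transition state. The terminal sulfur of partner A shows a charge of 0.03 e on S6 at the reactant end of the path and a charge of 0.20 e on S6 at the transition state.

The remaining questions concern energy. What follows is electronic energy at ωB97M-V/def2-TZVP on geometries from B3LYP-D3(BJ)/def2-SVP in the gas phase wherever nothing else is named, with each barrier counted from the separated molecules. Bending the two partners carries different costs: the electronic distortion energy of partner A at B3LYP-D3(BJ)/def2-SVP in the gas phase, 16.7 kcal/mol, is larger than that of partner B, 7.2 kcal/mol. Once the attraction between the bent partners enters, the 16.7 kcal/mol of electronic energy to distort partner A, the 7.2 kcal/mol of electronic energy to distort partner B and the electronic interaction energy of -19.1 kcal/mol between them add up to the barrier of 4.8 kcal/mol in electronic energy above the separated molecules at B3LYP-D3(BJ)/def2-SVP in the gas phase. For the height of the step, the calculation gives a 9.5 kcal/mol barrier in electronic energy above the separated molecules at ωB97M-V/def2-TZVP//B3LYP-D3(BJ)/def2-SVP in the gas phase. The step ends with a -45.9 kcal/mol reaction energy in electronic energy between the separate, relaxed molecules of the two sides at ωB97M-V/def2-TZVP//B3LYP-D3(BJ)/def2-SVP in the gas phase.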